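Two bonds to make in `[CH2:2]=[S+:1][O-:6].C[C:4]#[C:3]c1ccc([N+](=O)[O-])cc1>>C[C:4]1=[C:3](c2ccc([N+](=O)[O-])cc2)[CH2:2][S:1][O:6]1`: C2-C3 and O6-C4. As drawn, from left to right, this step is a 1,3-dipolar cycloaddition of a sulfine (a thiocarbonyl oxide) to an alkyne.

Left side, piece by piece. The sulfine `[CH2:2]=[S+:1][O-:6]` is a three-atom chain: the methylene carbon C2 is double-bonded to S1, and S1 is single-bonded to O6. Formal charges as drawn: plus on S1, minus on O6. The alkyne `C[C:4]#[C:3]c1ccc([N+](=O)[O-])cc1` has its triple bond between C3 and C4. C3 carries a benzene ring with a nitro group para to the alkyne, and C4 carries a methyl group.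

Note the pairing in the drawing: the methylene end C2 joins the aryl-bearing C3, and the oxygen end O6 joins the methyl-bearing C4.

Right side: one molecule, `C[C:4]1=[C:3](c2ccc([N+](=O)[O-])cc2)[CH2:2][S:1][O:6]1`, built on a five-membered ring of three carbons, one sulfur and one oxygen. The product holds every atom of both reactants, and no pair of atoms bonded on the left comes apart. C2-S1 drops to a single bond. C3-C4 is drawn triple on the left and double on the right. S1 and O6 carry no formal charge in the product. C2 keeps its two hydrogens and now has S1 and C3 as neighbours. C3 holds the aryl ring, C2 and the double bond to C4. C4 holds the methyl group, O6 and that same double bond.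

Only the level of the energy changes: the geometries are those of B3LYP-D3(BJ)/def2-SVP; each reaction energy is taken between the separate, relaxed molecules of the two sides; all energies are electronic energies in the gas phase. For this step the calculation gives a reaction energy of -63.9 kcal/mol at B3LYP-D3(BJ)/def2-SVP and of -51.3 kcal/mol at ωB97M-V/def2-TZVP; the shift is +12.6 kcal/mol. In this class, with 679 steps counted, the median shift is +11.6 kcal/mol, with eight of ten between +9.0 kcal/mol and +13.7 kcal/mol; this step, one of those counted, lies inside that span. On a further step of the class, the estimate of the reaction energy at ωB97M-V/def2-TZVP is the value at B3LYP-D3(BJ)/def2-SVP plus 11.6 kcal/mol; the margin is 2.6 kcal/mol, that span's farthest reach from its median; what the margin covers is the shift's spread among the counted steps, not the error of either level. On this step: -63.9 kcal/mol plus 11.6 kcal/mol gives -52.3 kcal/mol, against -51.3 kcal/mol at ωB97M-V/def2-TZVP; 1.0 kcal/mol apart, inside the margin.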